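I start with the drawing: `CCC[CH2:5][OH:3].N#CC[N:8]=[CH2:1]>>CCC[CH:5]=[O:3].N#CC[NH:8][CH3:1]`. On the left, C5 carries a propyl chain and the hydroxyl oxygen O3. H5 is bonded to C5, and H3 is bonded to O3. In the other molecule, N8 carries a cyanomethyl group and is double-bonded to the methylene end C1. On the right, the former H5 is bonded to C1 and the former H3 to N8. So H5-C5 and O3-H3 break, and H5-C1 and H3-N8 form. C5-O3 rises to a double bond. C1-N8 drops to a single bond. As drawn, from left to right, this step is an uncatalysed transfer of two hydrogens from an alcohol to an imine.

I have two questions. How high is the saddle point of this step? And what becomes of that height when I change the kind of energy, the level or the medium? I need a reference. Unless something else is named, barriers are counted from the separated molecules and given in electronic energy, in the gas phase, at ωB97M-V/def2-TZVP//B3LYP-D3(BJ)/def2-SVP. The calculation gives the step a 27.6 kcal/mol barrier above the separated molecules, in electronic energy at ωB97M-V/def2-TZVP//B3LYP-D3(BJ)/def2-SVP in the gas phase.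

Now the kinds of energy. Zero-point energy is the vibrational energy that a molecule keeps even at absolute zero. With that term, the step has a 25.1 kcal/mol barrier above the separated molecules, in electronic energy with zero-point energy at ωB97M-V/def2-TZVP//B3LYP-D3(BJ)/def2-SVP in the gas phase. Enthalpy comes next, and the step has a 24.4 kcal/mol barrier above the separated molecules, in enthalpy at ωB97M-V/def2-TZVP//B3LYP-D3(BJ)/def2-SVP in the gas phase. I move on to free energy and write down a 36.9 kcal/mol barrier above the separated molecules, in free energy (harmonic, 1 atm) at ωB97M-V/def2-TZVP//B3LYP-D3(BJ)/def2-SVP in the gas phase. I take the low modes next and write down a 38.1 kcal/mol barrier above the separated molecules, in free energy (low modes after Grimme, 1 atm) at ωB97M-V/def2-TZVP//B3LYP-D3(BJ)/def2-SVP in the gas phase. Then I turn to the standard state. The harmonic treatment carries a 35.0 kcal/mol barrier above the separated molecules, in free energy (harmonic, 1 M) at ωB97M-V/def2-TZVP//B3LYP-D3(BJ)/def2-SVP in the gas phase. The low-mode treatment carries a 36.2 kcal/mol barrier above the separated molecules, in free energy (low modes after Grimme, 1 M) at ωB97M-V/def2-TZVP//B3LYP-D3(BJ)/def2-SVP in the gas phase.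

Now the level. I hold the geometries and change the method. Keeping the structures of the saddle point and of the minima on both sides as B3LYP-D3(BJ)/def2-SVP gave them, the barrier in electronic energy above the separated molecules in the gas phase is 17.2 kcal/mol at B3LYP-D3(BJ)/def2-SVP, 15.1 kcal/mol at PBE0-D3(BJ)/def2-SVP, 19.5 kcal/mol at PBE0-D3(BJ)/def2-TZVP, 25.2 kcal/mol at ωB97X-D/6-311+G(d,p) and 27.6 kcal/mol at ωB97M-V/def2-TZVP. I take the shifts in turn. Going from B3LYP-D3(BJ)/def2-SVP to PBE0-D3(BJ)/def2-SVP//B3LYP-D3(BJ)/def2-SVP, in electronic energy in the gas phase, lowers the barrier, counted from the separated molecules, by 2.1 kcal/mol. Next, going from B3LYP-D3(BJ)/def2-SVP to PBE0-D3(BJ)/def2-TZVP//B3LYP-D3(BJ)/def2-SVP, in electronic energy in the gas phase, raises the barrier, counted from the separated molecules, by 2.3 kcal/mol. Then, going from B3LYP-D3(BJ)/def2-SVP to ωB97X-D/6-311+G(d,p)//B3LYP-D3(BJ)/def2-SVP, in electronic energy in the gas phase, raises the barrier, counted from the separated molecules, by 8.0 kcal/mol.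

The medium comes last, with four continuum models. The barrier, counted from the separated molecules, rises by 2.0 kcal/mol on the way from the gas phase into a conductor-like polarizable continuum model of acetonitrile, at B3LYP-D3(BJ)/def2-SVP, in electronic energy. Next, the barrier, counted from the separated molecules, moves by 1.0 kcal/mol on the way from the gas phase into the SMD (solvation model based on density) continuum model of acetonitrile, at B3LYP-D3(BJ)/def2-SVP, in electronic energy: the two values count as about the same. Then, the barrier, counted from the separated molecules, rises by 1.2 kcal/mol on the way from the gas phase into a conductor-like polarizable continuum model of toluene, at B3LYP-D3(BJ)/def2-SVP, in electronic energy. Finally, the barrier, counted from the separated molecules, moves by 0.4 kcal/mol on the way from the gas phase into the SMD (solvation model based on density) continuum model of toluene, at B3LYP-D3(BJ)/def2-SVP, in electronic energy: the two values count as about the same.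

Where does the step lead? The step shows a reaction energy that comes to -12.3 kcal/mol between the minima at the two ends of the path, in electronic energy at B3LYP-D3(BJ)/def2-SVP in the gas phase. The step has a reaction energy that comes to -11.0 kcal/mol between the minima at the two ends of the path, in electronic energy at ωB97M-V/def2-TZVP//B3LYP-D3(BJ)/def2-SVP in the gas phase.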